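In `C=[C:6]=[N:9][C:1](N)(O)[C:3](C)=O>>C=[C:6](/[N:9]=[C:1](\N)O)[C:3](C)=O`, C3-C6 has to form and C1-C3 has to break. In this step, as in every member of its class, a carbon-carbon bond forms, a carbon-carbon bond breaks, a carbon-nitrogen single bond becomes a double bond and a carbon-nitrogen double bond becomes a single bond; the members are steps that start from one molecule, all from two public data sets and recomputed here. The class takes in which changing bonds share an atom and leaves out all else in a structure; in size the members go up to 10 non-hydrogen atoms. The reactant is a ketenimine with no ring and no formal charge. Its terminal methylene carbon is doubly bonded to C6, C6 is doubly bonded to N9, and N9 is singly bonded to C1. C1 is a saturated carbon with four neighbours: N9, an amino nitrogen, a hydroxyl oxygen and C3. C3 is the carbonyl carbon of an acetyl group, and it bears a methyl group and the carbonyl oxygen. C6 and N9 bear no hydrogen. C3 and C6 are unbonded in the reactant: the path between them runs through C1 and N9. In the step, C1-C3 breaks and the acetyl group gains C6 as its new partner through the new bond C3-C6, while C1-N9 rises to a double bond and C6-N9 drops to a single bond. At the saddle point the reacting atoms C1, N9, C6 and C3 form a ring of four atoms. In the product, C6 bears the methylene group, N9 and the acetyl group, and C1 is now a doubly bonded carbon bearing N9, the amino group and the hydroxyl group. In this class one molecule passes through the saddle point; its barriers here are measured from the minimum at the reactant end of the path, at B3LYP-D3(BJ)/def2-SVP, on that level's own geometries and harmonic frequencies, the gas ideal at 1 atm, 298.15 K. A Gibbs free energy of activation adds to the electronic barrier the changes in zero-point energy, thermal enthalpy and, times minus the temperature, entropy. This step's barrier: 67.0 kcal/mol in electronic energy, 66.7 kcal/mol in free energy; the correction is -0.3 kcal/mol. The class is counted over 139 steps: their median correction is -2.2 kcal/mol, and four in five of them fall between -4.0 kcal/mol and -0.6 kcal/mol; the step told here lies over that range. On a further step of the class take 2.2 kcal/mol off the electronic barrier and keep a margin of 1.8 kcal/mol: that held in at least four of five counted steps. For this step the median correction gives 64.8 kcal/mol, the computed barrier 66.7 kcal/mol: a gap of 1.9 kcal/mol, outside the margin. On the same geometries the more reliable ωB97M-V/def2-TZVP gives this step an electronic barrier of 74.1 kcal/mol.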